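Question: for the step `C[C:8]1=[C:3](N)C[CH2:4][C:9]1=O>>C[C:8](=[C:9]=O)[C:3]1(N)C[CH2:4]1`, what would a forecaster who sees only the structures predict for the transition state, and what does the calculation give?

The forecaster could see the two drawn structures, the list of bonds that change, and the method and medium that were asked for. It could see no energy, no distance and no bond order. The reactant `C[C:8]1=[C:3](N)C[CH2:4][C:9]1=O` is a five-membered ring that holds a carbonyl group at C9, a ring double bond between C8 and C3, a methyl group on C8 and an amino group on C3. The product `C[C:8](=[C:9]=O)[C:3]1(N)C[CH2:4]1` holds a three-membered ring and a chain of two double bonds that ends in oxygen. C4-C9 breaks. C4-C3 forms. C3 and C9 are both joined to C8, so the four reacting atoms C4, C3, C8 and C9 make up a four-membered ring at the transition state. In the drawn structures C3-C8 drops to a single bond and C9-C8 rises to a double bond.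

The forecaster reasoned that the product should lie high above the reactant in energy. It thought that the conjugation between the amino group and the carbonyl group would be given up for a small ring and a cumulated pair of double bonds. The forecaster argued that the amino group and the carbonyl oxygen could help a little, but it thought that they could not make up for what would be given up. The forecaster concluded that the barrier should be very high. It reasoned that a step so costly in energy should have a transition state that looks like the product. The forecaster therefore expected C4-C9 to be stretched a long way and expected C4-C3 to be close to its final length.

Now the geometry. The calculation gives a C4-C9 distance of 1.54 Å at the reactant end of the path and a C4-C3 distance of 1.52 Å at the product end of the path, the two ordinary single bonds between which C4 travels. At the saddle point it finds C4-C3 at 1.93 Å and C4-C9 at 2.25 Å at the transition state. For what comes next, by bond order is meant the Wiberg bond order in the IAO basis, by charge the IAO charge, at B3LYP-D3(BJ)/def2-SVP. The calculation gives a bond order of 0.45 for C4-C3 at the transition state and a bond order of 0.29 for C4-C9. Within the carbon frame it gives a bond order of 1.54 for C9-C8 and a bond order of 1.05 for C3-C8. As a measure of progress, the two forming and breaking bonds have made 58% of their change in bond order on average. On the course of the path, along the path the bonds change in one stage. The migrating carbon carries a charge of -0.29 e on C4 at the reactant end of the path and a charge of -0.40 e on C4 at the transition state.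

Now the energies, for which a convention is needed: barriers are counted from the minimum at the reactant end of the path; unless something else is named they are given in electronic energy, in the gas phase, at ωB97M-V/def2-TZVP//B3LYP-D3(BJ)/def2-SVP. The calculation gives a reaction energy of 47.1 kcal/mol in electronic energy between the minima at the two ends of the path at ωB97M-V/def2-TZVP//B3LYP-D3(BJ)/def2-SVP in the gas phase. The climb to the saddle point comes out as a barrier of 77.8 kcal/mol in electronic energy above the minimum at the reactant end of the path at ωB97M-V/def2-TZVP//B3LYP-D3(BJ)/def2-SVP in the gas phase.

The verdicts go guess by guess. On the energy, the blind forecast of 62.0 kcal/mol for the barrier in electronic energy above the minimum at the reactant end of the path at ωB97M-V/def2-TZVP//B3LYP-D3(BJ)/def2-SVP in the gas phase came out 15.8 kcal/mol too low. On the place of the saddle point along the path, the blind forecast that the transition state would be late does not hold: the transition state is central. On the new bond, the blind forecast of 1.78 Å for C4-C3 at the transition state came out 0.15 Å too short, which counts as a hit. On the bond that is given up, the forecast of 2.20 Å for C4-C9 came out 0.05 Å too short, which counts as a hit.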